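`C/[C:7]([CH3:6])=[C:5](\C#N)[CH:2]=[O:8]`

This case is best opened at the alkene carbon C7, which carries two methyl groups, one of them the carbon C6. Its double-bond partner C5 bears the cyano group and the aldehyde carbon C2, and C2 ends in the oxygen O8. The atoms C6, C7, C5, C2 and O8 thus make up an open chain of five atoms, with H6 on C6 at one end. The step is drawn as `C/[C:7]([CH3:6])=[C:5](\C#N)[CH:2]=[O:8]>>C[C:7](=[CH2:6])/[C:5](C#N)=[CH:2]\[OH:8]`. The step drawn here, read from left to right, is a [1,5] sigmatropic shift of hydrogen from a methyl group, cis to the carbonyl group, to the oxygen of an enone or enal, giving a dienol. H6-C6 breaks and H6-O8 forms. C6-C7 and C5-C2 each rise to a double bond, while C7-C5 and C2-O8 each drop to a single bond.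

The forecaster reasoned that the product, an enol, would lie above its carbonyl tautomer, so the step should be uphill. The forecaster concluded that an uphill step should place the saddle point toward the product side. The forecaster pictured H6 in flight between C6 and O8 at the saddle point, with both partial bonds of like character; neither bond change should precede the other. A concerted cyclic migration of this kind should run in a single stage with no intermediate shoulder. The forecaster argued that the hydrogen must travel a long path, and that its preference for a linear arrangement should cost energy at the cyclic saddle point.

For the path itself, here the level is B3LYP-D3(BJ)/def2-SVP in the gas phase, energies are told in electronic energy and a barrier is measured from the minimum at the reactant end of the path, save where something else is named. Bond orders are Wiberg bond orders in the IAO basis and charges are IAO charges.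

Where does the transition state lie? 46% of the stretch of the path in which the bonds change lies before the transition state. The two bonds to read at that point are H6-O8 and H6-C6. 46% into the stretch of the path in which the bonds change, the electronic energy at B3LYP-D3(BJ)/def2-SVP in the gas phase stands at 25.9 kcal/mol above the minimum at the reactant end of the path; H6-O8 is 1.26 Å long (bond order 0.41), H6-C6 is 1.38 Å long (0.44).

How high is this saddle point? With the energy taken at the second level, the calculation yields a 28.6 kcal/mol barrier in electronic energy above the minimum at the reactant end of the path at ωB97M-V/def2-TZVP//B3LYP-D3(BJ)/def2-SVP in the gas phase. The path's own profile has a 25.9 kcal/mol barrier in electronic energy above the minimum at the reactant end of the path at B3LYP-D3(BJ)/def2-SVP in the gas phase. The blind forecast of 34.0 kcal/mol for the barrier in electronic energy above the minimum at the reactant end of the path at B3LYP-D3(BJ)/def2-SVP in the gas phase lies 8.1 kcal/mol over the calculated value.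

Next comes the position of the saddle point. The blind forecast that the transition state would be late does not hold: early or late is judged here by the bond orders: on average the two forming and breaking bonds have come 53% of their way at the transition state (early under 40%, late over 60%), which makes it central; the place on the way, in per cent of the stretch, is a second measure.

Do the two bonds change together or one after the other? The blind forecast that the two bonds would change together along the path is left without a verdict here.

As for the shape of the path, the forecast that the path would run in one stage holds: along the path the bonds change in one stage.

On the product side of the saddle point, the bonds to watch remain H6-O8 and H6-C6. 93% into the stretch of the path in which the bonds change, the electronic energy at B3LYP-D3(BJ)/def2-SVP in the gas phase stands at 13.5 kcal/mol above the minimum at the reactant end of the path; H6-O8 is 0.99 Å long (bond order 0.75), H6-C6 is 1.85 Å long (0.08). The point at 93% of that stretch is not the path's end: its energy stands 4.1 kcal/mol above the minimum at the product end of the path. Overall the step has a 9.4 kcal/mol reaction energy in electronic energy between the minima at the two ends of the path at B3LYP-D3(BJ)/def2-SVP in the gas phase.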